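Exam question: follow the step `C[C:7](=[CH2:9])[CH2:2][S@@:5](C)=[N:4]C(=O)C1CCC1>>C[C:7]([CH2:9][N:4](C(=O)C1CCC1)[S:5]C)=[CH2:2]` from the reactant end of its path to the product end, and state how high its barrier is and in what sequence its bonds change.

Answer: the reactant is `[CH2:9]=[C:7](C)[CH2:2][S@@:5](C)=[N:4]C(=O)C1CCC1`. S5 carries a methyl group and the methylene carbon C2, and it is double-bonded to N4. N4 carries the acyl group, a carbonyl whose carbon bears a cyclobutane ring. C2 stands next to C7, and C7 carries a methyl group and a double bond to the terminal methylene carbon C9. The reactant is drawn with a defined configuration at S5. The atoms that take part run in a chain: N4 on S5, S5 on C2, C2 on C7, C7 on C9.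

The product is `[CH2:2]=[C:7](C)[CH2:9][N:4]([S:5]C)C(=O)C1CCC1`. Here N4 carries C9, S5 and the acyl group, S5 keeps its methyl group, and C2 is a terminal methylene carbon double-bonded to C7, which keeps its methyl group. Read side by side, the two drawings say that C9-N4 forms and C2-S5 breaks. C7-C2 rises to a double bond, and C9-C7 drops to a single bond. The sulfur-nitrogen bond is drawn double on the left and single on the right. The acyl group and both methyl groups stay where they are in both drawings. The step drawn here, read from left to right, is a [2,3] rearrangement of an allyl sulfilimine to an N-allyl sulfenamide.

Two conventions apply to all that comes next. Energies are given in electronic energy at B3LYP-D3(BJ)/def2-SVP in the gas phase and a barrier is counted from the minimum at the reactant end of the path, unless something else is named. By bond order is meant the Wiberg bond order in the IAO basis.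

The atoms to watch are C9, N4, C2 and S5: 2% into the stretch of the path in which the bonds change, the electronic energy at B3LYP-D3(BJ)/def2-SVP in the gas phase stands at 6.9 kcal/mol above the minimum at the reactant end of the path; C9-N4 is 2.79 Å long (bond order 0.04), C2-S5 is 1.96 Å long (0.77).

Where does the transition state lie? The transition state comes at 42% of the stretch of the path in which the bonds change.

How high is it? The climb comes out as a 12.5 kcal/mol barrier above the minimum at the reactant end of the path, in electronic energy at B3LYP-D3(BJ)/def2-SVP in the gas phase. Beside it stands a 22.3 kcal/mol barrier above the minimum at the reactant end of the path, in electronic energy at ωB97M-V/def2-TZVP//B3LYP-D3(BJ)/def2-SVP in the gas phase.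

Is the transition state early or late? Early or late is judged here by the bond orders: on average the two forming and breaking bonds have come 37% of their way at the transition state (early under 40%, late over 60%), which makes it early; the place on the way, in per cent of the stretch, is a second measure.

Which of the two bonds has come further at that point? C2-S5 is further along than C9-N4 at the transition state.

Do the two bonds change together or one after the other? Along the path C9-N4 lags behind C2-S5.

At which point is each of them half changed? C2-S5 is half changed at 41% of the stretch of the path in which the bonds change, and C9-N4 is half changed at 64% of that stretch.

C9-N4 and C2-S5 are the bonds to look at here: 50% into the stretch of the path in which the bonds change, the electronic energy at B3LYP-D3(BJ)/def2-SVP in the gas phase stands at 12.3 kcal/mol above the minimum at the reactant end of the path; C9-N4 is 2.26 Å long (bond order 0.31), C2-S5 is 2.48 Å long (0.34).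

The point at 50% of that stretch is not the path's end: its energy stands 39.3 kcal/mol above the minimum at the product end of the path. The calculation gives a reaction energy of -27.0 kcal/mol between the minima at the two ends of the path, in electronic energy at B3LYP-D3(BJ)/def2-SVP in the gas phase. Oxidised sulfur needs a larger basis than def2-SVP. This step's reaction energy is better taken from ωB97M-V/def2-TZVP, which on the same geometries gives -21.2 kcal/mol.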